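`O=[c:9]1[o:7][c:6](-c2ccc(OC(F)(F)F)cc2)[n:3][s:1]1`

Start with the bonds that have to be made and broken, C6-O7 and S1-C9 among them, and find them in the reaction as drawn: `O=[c:9]1[o:7][c:6](-c2ccc(OC(F)(F)F)cc2)[n:3][s:1]1>>O=[C:9]=[O:7].FC(F)(F)Oc1ccc([C:6]#[N+:3][S-:1])cc1`. As drawn, from left to right, this step is a loss of carbon dioxide from a 1,3,4-oxathiazol-2-one to a nitrile sulfide.

What do you have on the left? One molecule, built on a five-membered ring of S1, N3, C6, O7 and C9. Go round it and you meet sulfur joined to nitrogen, nitrogen to a carbon, that carbon to the ring oxygen, the ring oxygen to the carbonyl carbon, and the carbonyl carbon back to sulfur. C9 carries an oxygen outside the ring, as a carbonyl group. C6 carries the ring's one substituent, a benzene ring, and at the position opposite that link the benzene ring bears a trifluoromethoxy group. S1 and N3 bear nothing beyond their neighbours in the ring.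

Which bonds go? C6-O7 breaks, and S1-C9 breaks. Does any bond form between atoms that were apart? None does. Cutting the ring at these two places leaves two separate molecules on the right. What is new in them? In carbon dioxide, C9-O7 rises to a double bond, and C9 now bears its two oxygens and nothing else. In the other molecule, C6-N3 rises to a triple bond, and C6 holds the benzene ring and N3 alone. N3 bears a formal positive charge. And S1? It stands at the end of the chain, bound to nitrogen alone, with a formal negative charge.

Gas phase, electronic energies, barriers from the reactant at its lowest located minimum; the geometries come from B3LYP-D3(BJ)/def2-SVP. From M06-2X/def2-TZVP to ωB97M-V/def2-TZVP this step's barrier goes from 41.0 kcal/mol to 42.1 kcal/mol: by +1.1 kcal/mol. Eight of ten of the 170 steps of its class computed alike show a move between +0.7 kcal/mol and +1.2 kcal/mol, with a median of +1.1 kcal/mol: this step lies inside that span. What to allow for on a next step of this class computed alike: 0.4 kcal/mol around the barrier at M06-2X/def2-TZVP with the class's median added, as in eight of ten or more of these steps. For this step the sum is 42.1 kcal/mol and the barrier at ωB97M-V/def2-TZVP 42.1 kcal/mol: 0.0 kcal/mol apart, within the allowance; with nothing added the two barriers lie 1.1 kcal/mol apart; this step is one of the 170 steps counted.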